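The forecaster could see the drawn structures, the bonds that change, and the level and medium of the calculation; no energy, no length and no bond order lay before it. The reactant `C[C:6](C)(C)[CH:7](N)[O:1][CH:2]=[O:4]` is a formate ester whose ester oxygen O1 sits on C7, a carbon that also bears an amino group and the quaternary carbon C6 of a tert-butyl group. The products are `[C-:2]#[O+:4]`, `C[CH:6](C)C` and `N[CH:7]=[O:1]`. Read off the structures, the formyl hydrogen H2 must leave C2 and arrive at C6. C2-H2 breaks, C6-C7 breaks, C2-O1 breaks, and C6-H2 forms. The atoms C6, C7, O1, C2 and H2 close a ring of five at the transition state, and O4 lies outside it.

The forecaster reasoned that a ring of five would force the hydrogen to pass between its two carbons at a bent geometry. It reasoned further that C6 would be a poor acceptor for the hydrogen, and that C2 would have to take on carbene-like character while giving up both H2 and O1. From this the forecaster concluded that the barrier should lie clearly above that of a simple ester elimination. For C2-H2 the forecaster expected a bond that is stretched but not yet severed, since the hydrogen was thought to move between two carbons of like electronegativity. For C6-C7 it expected a cleavage already under way, with the quaternary carbon pulling off as it accepts the hydrogen. The forecaster judged that the breaking would be advanced while the new bond to C6 would still be long and the carbon monoxide only partly released, and that the transition state should therefore be central.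

The geometry comes before the energy. The bond from the formyl carbon to its hydrogen starts as C2-H2 at 1.11 Å at the reactant end of the path, and the optimised saddle point has C2-H2 at 1.28 Å at the transition state. On this length, the forecast of 1.40 Å for C2-H2 was 0.12 Å too long, which counts as a hit. The hydrogen's other contact is C6-H2 at 1.51 Å. The carbon-carbon bond of the reactant is C6-C7 at 1.55 Å at the reactant end of the path; the saddle point shows C6-C7 at 2.56 Å at the transition state. The forecast of 2.15 Å for C6-C7 was 0.41 Å too short. The ester bond, C2-O1 at 1.34 Å at the reactant end of the path, appears as C2-O1 at 1.59 Å at the transition state. The motion across the saddle point has a single imaginary frequency of 1078i cm-1, in which C6-H2 makes up 53% of the stretching of the four forming and breaking bonds in the imaginary mode and C2-H2 makes up 43% of the stretching of the four forming and breaking bonds in the imaginary mode.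

The height of the saddle point needs a convention: barriers are counted from the minimum at the reactant end of the path; unless something else is named they are given in electronic energy, in the gas phase, at B3LYP-D3(BJ)/def2-SVP. The calculation gives a barrier in electronic energy above the minimum at the reactant end of the path at B3LYP-D3(BJ)/def2-SVP in the gas phase that comes to 74.5 kcal/mol. As to that height, the blind forecast of 58.0 kcal/mol for the barrier in electronic energy above the minimum at the reactant end of the path at B3LYP-D3(BJ)/def2-SVP in the gas phase was 16.5 kcal/mol too low. The three products lie at a reaction energy in electronic energy between the minima at the two ends of the path at B3LYP-D3(BJ)/def2-SVP in the gas phase that comes to 3.4 kcal/mol.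

How far each bond has come is a matter of bond orders; the charges are IAO charges and the bond orders are of Wiberg's kind, in the IAO basis. For the two bonds to hydrogen, C6-H2 has made 34% of its change in bond order at the transition state and C2-H2 has made 35% of its change in bond order. Among the heavy-atom bonds, C6-C7 has made 68% of its change in bond order, while C2-O1 has made 39% of its change in bond order. On average the four forming and breaking bonds stand at 44% of their change in bond order. Regarding the place of the saddle point on the path, the blind forecast that the transition state would be central holds: the transition state is central. With the geometries unchanged, a better level, ωB97M-V/def2-TZVP, gives this step a barrier of 82.3 kcal/mol.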